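Exam question: which bonds change in the step `COC(=O)[C:7]1=[CH:10][C@@H:8]2[C:11](=O)[O:3][C@H:6]1[C:1](C)=[C:4]2SC>>COC(=O)[c:7]1[cH:10][cH:8][c:4](SC)[c:1](C)[cH:6]1.O=[C:11]=[O:3]`, and what barrier does it have?

The step drawn here, read from left to right, is a retro-Diels-Alder loss of carbon dioxide from the bicyclic adduct of a 2-pyrone and an alkyne.

The groups of the reactant sit on the neighbours of the two bridgehead carbons, C6 and C8, each of which carries one hydrogen. C6 is bonded to C7, which bears the methyl ester group, and to C1, which bears a methyl group. C8 is bonded to C4, which bears the methylthio group, and to C10, which bears one hydrogen. The six carbons C7, C10, C8, C4, C1 and C6 make up a six-membered carbocycle with two double bonds, C10-C7 and C4-C1. A lactone bridge of two atoms spans this carbocycle: C8 is bonded to the carbonyl carbon C11, C11 to the oxygen O3, and O3 to C6. C11 also bears its carbonyl oxygen, which has no label.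

Two bonds break, C8-C11 and C6-O3, and these are the two that hold the bridge to the carbocycle. No bond forms between atoms that are unbonded in the reactant. Every other change is a change of order. C8-C10, C8-C4, C7-C6 and C6-C1, all single bonds as drawn in the reactant, gain double-bond character. C10-C7 and C4-C1 give up double-bond character. O3-C11 rises to a double bond.

New in the products are a benzene ring on the six carbons, bearing the ester on C7, the methylthio group on C4, the methyl group on C1 and hydrogens on C6, C8 and C10, and a separate molecule of carbon dioxide made of C11, O3 and the carbonyl oxygen.

Both barriers count from the reactant at its lowest located minimum, at B3LYP-D3(BJ)/def2-SVP, with geometries and harmonic frequencies of that level, as an ideal gas at 298.15 K and 1 atm; in this class one molecule passes through the saddle point. From electronic to Gibbs free energy a barrier adds three changes: zero-point energy, thermal enthalpy, and entropy times minus the temperature. A correction of -1.5 kcal/mol leads from 13.9 kcal/mol in electronic energy to 12.4 kcal/mol in free energy. 163 reactions of the class are counted: their median correction is -1.9 kcal/mol, and four of five run from -2.2 kcal/mol to -1.5 kcal/mol; here it lies at the upper end of that range. A margin of 0.4 kcal/mol around the electronic barrier less 1.9 kcal/mol took in at least four in five of these reactions: keep it for a further reaction. 13.9 kcal/mol less 1.9 kcal/mol leaves 12.0 kcal/mol; computed: 12.4 kcal/mol; the gap, 0.4 kcal/mol, lies inside the margin.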